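As drawn, the cyanomethyl member is `Fc1ccc([N:9]=[N+:4]=[N-:8])cc1.C[C:1](CC#N)=[CH2:3]>>C[C@:1]1(CC#N)[N:8]=[N:4][N:9](c2ccc(F)cc2)[CH2:3]1` and the trifluoroacetyl member is `Fc1ccc([N:9]=[N+:4]=[N-:8])cc1.C[C:1](C(=O)C(F)(F)F)=[CH2:3]>>C[C@:1]1(C(=O)C(F)(F)F)[N:8]=[N:4][N:9](c2ccc(F)cc2)[CH2:3]1`. Both members share the azide: N9 carries the para-fluorophenyl ring, N4 is the central nitrogen and N8 the terminal one. Each alkene has a bare methylene end at C3, and C1 carries a methyl group plus the group that varies. Two bonds form, N9-C3 and N8-C1, and the product is a five-membered ring. The change sits on C1 itself, an atom that gains a bond. In the trifluoroacetyl member a carbonyl carbon is bonded directly to C1, with the trifluoromethyl group on that carbonyl. In the cyanomethyl member a methylene stands between C1 and the cyano group.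

The forecaster reasoned that the filled orbital of the azide would meet the empty orbital of the alkene. It reasoned that whatever lowers that empty orbital should lower the barrier. The forecaster expected the cyanomethyl group to act only through a weak inductive pull. The forecaster expected the conjugated carbonyl and the trifluoromethyl group to lower the empty orbital sharply. Some conjugation should be given up as C1 rehybridizes, and the forecaster judged that penalty to be small. The forecaster concluded that the trifluoroacetyl member would have the lower barrier, and it guessed a figure for the gap.

Unless the sentence names something else, read every energy as electronic energy at ωB97M-V/def2-TZVP on geometries from B3LYP-D3(BJ)/def2-SVP in the gas phase and every barrier as measured from the separated molecules. On the order of the two barriers, the blind forecast that the trifluoroacetyl member would have the lower barrier holds: the barrier in electronic energy above the separated molecules at ωB97M-V/def2-TZVP//B3LYP-D3(BJ)/def2-SVP in the gas phase for the trifluoroacetyl member, 15.6 kcal/mol, is lower than that for the cyanomethyl member, 18.9 kcal/mol. The blind forecast of 4.0 kcal/mol for the gap by which the trifluoroacetyl member would lie below the other, both barriers taken in electronic energy above the separated molecules at ωB97M-V/def2-TZVP//B3LYP-D3(BJ)/def2-SVP in the gas phase, came out 0.7 kcal/mol too large, which counts as a hit. For the swap on C1 itself, the barrier in electronic energy above the separated molecules at ωB97M-V/def2-TZVP//B3LYP-D3(BJ)/def2-SVP in the gas phase of the cyanomethyl member lies 3.3 kcal/mol above that of the trifluoroacetyl member. A second pair of barriers comes from the calculation too: the barrier in electronic energy above the separated molecules at B3LYP-D3(BJ)/def2-SVP in the gas phase for the cyanomethyl member, 12.7 kcal/mol, is higher than that for the trifluoroacetyl member, 9.7 kcal/mol.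

Now the transition state, where the reacting atoms form a ring of five in each member. In the trifluoroacetyl member that transition state is s-trans. The varied group sits on C1. How long is the bond closing onto it? In the calculation, N8-C1 at the transition state of the trifluoroacetyl member, 2.25 Å, is longer than that bond at the transition state of the cyanomethyl member, 2.14 Å. And at the methylene end, how long is N9-C3? N9-C3 at the transition state of the cyanomethyl member, 2.14 Å, is longer than that bond at the transition state of the trifluoroacetyl member, 2.01 Å. Read inside one member at a time, N9-C3 at the transition state of the cyanomethyl member, 2.14 Å, and N8-C1, 2.14 Å, are about the same, and N8-C1 at the transition state of the trifluoroacetyl member, 2.25 Å, is longer than N9-C3, 2.01 Å.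

One convention for what comes next: by bond order is meant the Wiberg bond order in the IAO basis, by charge the IAO charge, at B3LYP-D3(BJ)/def2-SVP. The transition state is early in both members. At the product end, the reaction energy in electronic energy between the separate, relaxed molecules of the two sides at ωB97M-V/def2-TZVP//B3LYP-D3(BJ)/def2-SVP in the gas phase for the trifluoroacetyl member, -26.2 kcal/mol, is higher than that for the cyanomethyl member, -31.9 kcal/mol.

Back at the transition state, the atoms taking the new bonds carry charge. Start at the carbon with the varied group: the charge on C1 at the transition state of the trifluoroacetyl member, -0.05 e, is more negative than that at the transition state of the cyanomethyl member, 0.02 e. For N8, its partner in the new bond, the charge on N8 at the transition state of the trifluoroacetyl member, -0.13 e, is more positive than that at the transition state of the cyanomethyl member, -0.18 e. That leaves the methylene end: the charge on C3 at the transition state of the cyanomethyl member, -0.26 e, is more negative than that at the transition state of the trifluoroacetyl member, -0.22 e. Does the charge on C3 at the transition state go with the barrier in this pair?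

In this pair the lower barrier in electronic energy above the separated molecules at ωB97M-V/def2-TZVP//B3LYP-D3(BJ)/def2-SVP in the gas phase goes with the less negative charge on C3 at the transition state.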